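`Fc1cccc(-c2c[c:4]([O:2][CH2:6][CH:9]=[CH2:8])[cH:3][cH:11][cH:7]2)c1`

Structures first. The ether oxygen O2 sits on ring carbon C4 and carries the allyl group through its methylene end, C6. Next to C4 stands C3, a ring carbon bearing a hydrogen. The allyl double bond runs from C9 to the terminal carbon C8. The fluorophenyl ring sits on an unlabelled ring carbon, meta to the oxygen and para to C3.

The step as drawn: `Fc1cccc(-c2c[c:4]([O:2][CH2:6][CH:9]=[CH2:8])[cH:3][cH:11][cH:7]2)c1>>Fc1cccc(C2=C[C:4](=[O:2])[C@H:3]([CH2:8][CH:9]=[CH2:6])[CH:11]=[CH:7]2)c1`

The step drawn here, read from left to right, is a Claisen-type [3,3]-sigmatropic rearrangement of an allyl vinyl or allyl aryl ether, sulfide or amine.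

Reading the two sides against each other: C3-C8 forms and O2-C6 breaks. C4-O2 rises to a double bond, C6-C9 rises to a double bond, and C9-C8 drops to a single bond. Inside the ring, C3-C4 and C3-C11 drop to single bonds, and C11-C7 rises to a double bond. So C3 becomes a tetrahedral carbon holding a hydrogen and the allyl group, and C4 becomes a carbonyl carbon. The ring at the transition state holds six atoms, C3, C4, O2, C6, C9 and C8, in a boat shape.

The forecaster reasoned that the ring must give up its stabilization as the allyl group binds at C3. It reasoned that the weak carbon-oxygen bond to C6 must stretch considerably. It expected the boat shape to add to the cost. The forecaster thought the fluorophenyl ring should lend some stabilization to the product. For the end of the step it expected an uphill reaction. The forecaster judged that the strong new carbon-oxygen double bond and the extended conjugation would repay the lost ring stabilization in part.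

Now the numbers. Unless something else is named, an energy here is an electronic energy at ωB97M-V/def2-TZVP on geometries from B3LYP-D3(BJ)/def2-SVP in the gas phase, and a barrier is counted from the reactant at its lowest located minimum.

The calculation arrives at a 45.3 kcal/mol barrier in electronic energy above the reactant at its lowest located minimum at ωB97M-V/def2-TZVP//B3LYP-D3(BJ)/def2-SVP in the gas phase.

The blind forecast of 37.0 kcal/mol for the barrier in electronic energy above the reactant at its lowest located minimum at ωB97M-V/def2-TZVP//B3LYP-D3(BJ)/def2-SVP in the gas phase lies 8.3 kcal/mol under the calculated value.

The same saddle point can be quoted in other kinds of energy, so I go through them one at a time, starting from the bare electronic one. The first stop is a 43.5 kcal/mol barrier in electronic energy with zero-point energy above the reactant at its lowest located minimum at ωB97M-V/def2-TZVP//B3LYP-D3(BJ)/def2-SVP in the gas phase. The next stop is a 43.3 kcal/mol barrier in enthalpy above the reactant at its lowest located minimum at ωB97M-V/def2-TZVP//B3LYP-D3(BJ)/def2-SVP in the gas phase. Then comes a 44.2 kcal/mol barrier in free energy (harmonic, 1 atm) above the reactant at its lowest located minimum at ωB97M-V/def2-TZVP//B3LYP-D3(BJ)/def2-SVP in the gas phase.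

The low-mode treatment after Grimme puts each vibration's entropy between that of a harmonic oscillator and that of a free rotor, closer to the rotor the softer the vibration, while zero-point energy and enthalpy stay harmonic. With that treatment the calculation has a 43.9 kcal/mol barrier in free energy (low modes after Grimme, 1 atm) above the reactant at its lowest located minimum at ωB97M-V/def2-TZVP//B3LYP-D3(BJ)/def2-SVP in the gas phase.

The standard state comes last. Here the entry is a 44.2 kcal/mol barrier in free energy (harmonic, 1 M) above the reactant at its lowest located minimum at ωB97M-V/def2-TZVP//B3LYP-D3(BJ)/def2-SVP in the gas phase. Its partner is a 43.9 kcal/mol barrier in free energy (low modes after Grimme, 1 M) above the reactant at its lowest located minimum at ωB97M-V/def2-TZVP//B3LYP-D3(BJ)/def2-SVP in the gas phase.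

Where does the step lead? The path ends at a reaction energy of 10.4 kcal/mol in electronic energy between the minima at the two ends of the path at ωB97M-V/def2-TZVP//B3LYP-D3(BJ)/def2-SVP in the gas phase. A second figure for the two ends is a reaction energy of 11.3 kcal/mol in electronic energy between the minima at the two ends of the path at B3LYP-D3(BJ)/def2-SVP in the gas phase. A third figure is a reaction energy of 9.4 kcal/mol in electronic energy between the separate, relaxed molecules of the two sides at ωB97M-V/def2-TZVP//B3LYP-D3(BJ)/def2-SVP in the gas phase.

The blind forecast of 5.0 kcal/mol for the reaction energy in electronic energy between the separate, relaxed molecules of the two sides at ωB97M-V/def2-TZVP//B3LYP-D3(BJ)/def2-SVP in the gas phase lies 4.4 kcal/mol under the calculated value.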